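`C/[C:4]([N:5]=[N+:6]=[N-:9])=[N:3]\c1ccc(-c2ccccc2Cl)cc1`

The question is how the open-chain azide below closes to its ring product, how high the barrier of that step is, and how the bonds change on the way.

Start with the groups on the reacting atoms. C4 carries a methyl group and the azide chain, whose atoms run N5, N6, N9, with N5 bonded to C4. C4 is also joined to N3 by a bond drawn double. N3 carries the aryl group: a phenyl ring with a second phenyl ring at its para position, and that second ring has a chlorine atom ortho to the link between the rings. In the reactant, N6 bears a formal plus charge and N9 a formal minus charge. The reaction as drawn is `C/[C:4]([N:5]=[N+:6]=[N-:9])=[N:3]\c1ccc(-c2ccccc2Cl)cc1>>C[c:4]1[n:5][n:6][n:9][n:3]1-c1ccc(-c2ccccc2Cl)cc1`. As drawn, from left to right, this step is an azide-tetrazole ring closure.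

The product holds a five-membered ring with four nitrogen atoms and one carbon atom, and it bears no formal charges. Its ring atoms, by label, are C4, N5, N6, N9 and N3. The bond that forms is N3-N9, and none is drawn as breaking. C4-N5, N3-C4, N5-N6 and N6-N9 are present on both sides of the reaction, each with a change in its order. The methyl group stays on C4 and the aryl group stays on N3.

So what is open? How high is the barrier, where on the path does the transition state lie, and do the bonds change in one stage or in several?

Unless something else is named, an energy here is an electronic energy at B3LYP-D3(BJ)/def2-SVP in the gas phase, and a barrier is counted from the minimum at the reactant end of the path. By bond order is meant the Wiberg bond order in the IAO basis.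

The bond to look at on the climb is N3-N9, between the nitrogen that carries the aryl group and the outer nitrogen of the azide chain. At 25% of the stretch of the path in which the bonds change the electronic energy at B3LYP-D3(BJ)/def2-SVP in the gas phase is 13.9 kcal/mol above the minimum at the reactant end of the path, with N3-N9 at 2.25 Å (bond order 0.25).

Where does the transition state lie? The transition state comes at 33% of the stretch of the path in which the bonds change. Judged by how far the bond changes have come, the transition state is early.

How high is it? The calculation finds a barrier in electronic energy above the minimum at the reactant end of the path at B3LYP-D3(BJ)/def2-SVP in the gas phase that comes to 14.1 kcal/mol. Beside it stands a barrier in electronic energy above the minimum at the reactant end of the path at ωB97M-V/def2-TZVP//B3LYP-D3(BJ)/def2-SVP in the gas phase that comes to 14.9 kcal/mol.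

In how many stages do the bonds change? Along the path the bonds change in one stage.

At what point of the stretch does the new bond pass the middle of its change? N3-N9 reaches half of its change at 59% of the stretch of the path in which the bonds change.

The atoms to look at next are again N3 and N9. At 95% of the stretch of the path in which the bonds change the electronic energy at B3LYP-D3(BJ)/def2-SVP in the gas phase is 4.5 kcal/mol below the minimum at the reactant end of the path, with N3-N9 at 1.46 Å (bond order 1.08). At 95% of that stretch the path is not yet at its end: the energy there lies 7.3 kcal/mol above the minimum at the product end of the path. The step has a reaction energy of -11.8 kcal/mol in electronic energy between the minima at the two ends of the path at B3LYP-D3(BJ)/def2-SVP in the gas phase.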